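In the step `Brc1ccc([C@@H]2[C:3](=[CH2:1])C(O[C@H]2C)=O)cc1.C1CC[CH:7]CC1>>[C@H]1(OC(=O)[C:3]([CH2:1][CH:7]2CCCCC2)[C@H]1c1ccc(Br)cc1)C`, the groups around the reacting atoms can be read off the drawing. The substrate holds a five-membered ring that contains an ester group, with a methyl group on the ring carbon bound to oxygen and a para-bromophenyl group on the neighbouring ring carbon. C3 is a member of this ring; it is bonded to the carbonyl carbon and to the carbon bearing the para-bromophenyl group. C1 is a methylene group outside the ring, doubly bonded to C3. C7 is the radical carbon of the cyclohexyl radical, with one hydrogen and two ring carbons around it. The change drawn is an addition of a carbon radical to the methylene carbon of an alkene that bears a carbonyl group. Between the two sides, C1-C7 forms and C1-C3 drops to a single bond; the product, as drawn, carries its radical centre on C3.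

How far apart are C1 and C7 in the transition structure, and how long is C1-C3 there? The computed structure has C1-C7 measuring 2.40 Å at the transition state and a C1-C3 distance of 1.34 Å at the saddle. The double bond of the substrate and the single bond of the product frame the second value, with a C1-C3 separation of 1.32 Å at the reactant end and a C1-C3 distance of 1.48 Å at the product end of the path. Beside these stands a C1-C7 distance of 1.54 Å in the path's last minimum.

How high is the barrier for this addition, and where does the energy of the product lie? Barriers count from the complex of the two partners, as gas-phase electronic energy. Both geometries and energies were taken from a neural network potential, OrbMol v2. The computation yields a barrier that comes to 3.1 kcal/mol. For the step as a whole, it gives a reaction energy that comes to -32.3 kcal/mol from one end of the path to the other. The barrier starts from one arrangement and conformer of the partners, and a lower one is not ruled out. The potential was built to copy ωB97M-V in def2-TZVPD.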